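Read from left to right, `CCC[CH2:3][C:9]Cl>>CCC/[CH:3]=[CH:9]/Cl` has a chlorine atom on C9 and a propyl chain on the neighbouring C3. As drawn, from left to right, this step is a 1,2-shift of hydrogen in a singlet carbene. The reactant is butylchlorocarbene: C9 is the carbene carbon, bonded to chlorine and to C3 alone, and it bears no hydrogen. C3 carries two hydrogens, H3 and one other, beside its bonds to C9 and to the propyl chain. The product is a chloropentene with a terminal chlorine. In it, C9 bears chlorine and the former H3, while C3 bears one hydrogen and the propyl chain, and chlorine and propyl are drawn trans across the double bond. On the product side H3-C9 is new and H3-C3 is gone: H3 passes from C3 to C9. C3-C9, a single bond in the reactant, rises to a double bond. By reaction energy is meant the difference between the reactant and the product, each at its lowest located minimum; electronic energies in the gas phase are used throughout; only the level of the energy changes: the geometries are those of B3LYP-D3(BJ)/def2-SVP. This step's reaction energy is -61.1 kcal/mol at B3LYP-D3(BJ)/def2-SVP and -58.6 kcal/mol at ωB97M-V/def2-TZVP: the reaction energy shifts by +2.5 kcal/mol. In this class, with 117 steps counted, the shift has a median of +3.7 kcal/mol, eight of ten from +2.6 kcal/mol to +5.4 kcal/mol; this step is among those counted and lies under that span. For a further step of this class, add 3.7 kcal/mol to the value at B3LYP-D3(BJ)/def2-SVP, and the result estimates its reaction energy at ωB97M-V/def2-TZVP, with a margin of 1.7 kcal/mol, as far as that span reaches from the median; it is the shift's spread that the margin measures: how near either level comes to the true value is another matter. Worked on this step, -61.1 kcal/mol plus 3.7 kcal/mol makes -57.4 kcal/mol, where ωB97M-V/def2-TZVP gives -58.6 kcal/mol, a gap of 1.2 kcal/mol, inside the margin; since the margin is the span's longer side, a step beyond the end nearer the median can still lie inside it.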